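Look at the drawn reaction before anything else: `C1CC[CH:9]=[N+:5]([O-:3])C1.C[N:8]=[CH2:1]>>C[N:8]1[O:3][N:5]2CCCC[C@H:9]2[CH2:1]1`. Partner A is `[O-:3][N+:5]1=[CH:9]CCCC1`, which bears O3, N5 and C9, and partner B is `[CH2:1]=[N:8]C`, which bears C1 and N8. In partner A, O3 carries the formal negative charge and N5 the formal positive charge. N5 is double-bonded to C9, and both atoms belong to a six-membered ring. C9 carries one hydrogen and a ring methylene group. In partner B, C1 is a bare methylene end, double-bonded to N8, and N8 carries a methyl group.

The step drawn here, read from left to right, is a 1,3-dipolar cycloaddition of a nitrone to an imine. This way round is computed here as a rival to the other one; whether partners of these two kinds take it in an experiment is not said here.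

What has to change? Two bonds form, C9-C1 and O3-N8. C9-N5 drops to a single bond, and C1-N8 drops to a single bond. The product carries a new five-membered ring beside the old six-membered one. Which new bond has come further at the saddle point, and which partner gives electrons? What does it cost to bend each partner into shape?

Start with the geometry. The calculation locates a transition state of endo shape with a single imaginary frequency of 430i cm-1, and its two forming bonds stand at 1.88 Å for C9-C1 and 2.19 Å for O3-N8 at the transition state. For comparison, the product has C9-C1 at 1.55 Å at the product end of the path and O3-N8 at 1.48 Å.

How far has each bond come? Here charges are IAO charges and bond orders are Wiberg bond orders in the IAO basis, at B3LYP-D3(BJ)/def2-SVP. At the transition state, O3-N8 is less advanced than C9-C1. In numbers, you have C9-C1 with a bond order of 0.57 at the transition state and O3-N8 with a bond order of 0.33. C9-C1 has made 59% of its change in bond order, and O3-N8 has made 37% of its change in bond order. And the two bonds drawn double? You find C9-N5 with a bond order of 1.21 and C1-N8 with a bond order of 1.45. Where does this point lie between the two ends? The saddle point is central, and along the path the bonds change in one stage.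

Which way does charge flow? Partner A has given up 0.10 e of charge at the transition state, and partner B has taken up 0.10 e of charge at the transition state.

Now for the energies: energies are given in electronic energy at ωB97M-V/def2-TZVP//B3LYP-D3(BJ)/def2-SVP in the gas phase, unless something else is named, and a barrier is counted from the separated molecules. What does the bending cost? The electronic distortion energy of partner A at B3LYP-D3(BJ)/def2-SVP in the gas phase, 22.3 kcal/mol, is larger than that of partner B, 15.3 kcal/mol. The 22.3 kcal/mol of electronic energy to distort partner A, the 15.3 kcal/mol of electronic energy to distort partner B and the electronic interaction energy of -17.2 kcal/mol between them add up to the barrier of 20.4 kcal/mol in electronic energy above the separated molecules at B3LYP-D3(BJ)/def2-SVP in the gas phase.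

How high is the barrier with the home method? The computed climb comes to a 26.6 kcal/mol barrier in electronic energy above the separated molecules at ωB97M-V/def2-TZVP//B3LYP-D3(BJ)/def2-SVP in the gas phase. And where does the step end? It ends at a -3.2 kcal/mol reaction energy in electronic energy between the separate, relaxed molecules of the two sides at ωB97M-V/def2-TZVP//B3LYP-D3(BJ)/def2-SVP in the gas phase.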